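The forecaster saw two drawn structures, the list of bonds that change, and the name of the method. It saw no geometry, no energy and no bond order. The reactant is `CC(N=O)C(N)=O`, the product `C/C=[N+](/[O-])C(N)=O`, and with labels the step reads `C[CH:7]([N:5]=[O:9])[C:3](N)=O>>C/[CH:7]=[N+:5](/[O-:9])[C:3](N)=O`.

What do the drawings alone say? C7 carries a methyl group, the nitroso group through N5, and the carbamoyl carbon C3. In the product C3 sits on N5. C7-C3 breaks and C3-N5 forms. C7-N5 rises to a double bond, N5-O9 drops to a single bond, N5 takes a formal positive charge and O9 a formal negative one. C3, C7 and N5 are each joined to the other two somewhere along the way, so the three of them make up a ring at the saddle point, and O9 stays outside it.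

How did the forecaster get from there to a barrier? The forecaster reasoned that a carbonyl-bearing carbon should migrate more readily than an alkyl carbon, since the lone pair on N5 could engage the carbonyl group early. It thought that the amide nitrogen would blunt this help somewhat. The forecaster judged that a neutral shift through so small a ring, with nothing to carry charge, would be a costly motion. It also expected the product to be not much more stable than the reactant, so the barrier was expected to be high.

What did it picture for the geometry? The forecaster pictured a fairly symmetric bridge, with C3 expected to hang between C7 and N5. Both changing bonds were expected to be stretched beyond ordinary single bonds, and the new bond was guessed to be the shorter of the pair. The forecaster reasoned that breaking and making would be comparably advanced, and that with near-neutral thermochemistry the saddle point should lie near the middle of the path.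

Now the optimised structures, beginning with the migrating carbon's new partner. The saddle point has C3-N5 measuring 1.83 Å at the transition state, and C3-N5 measuring 1.52 Å at the product end of the path is where that distance ends. On this distance, the blind forecast of 1.85 Å for C3-N5 at the transition state was 0.02 Å too long, which counts as a hit.

The old bond comes next. It starts with C7-C3 measuring 1.54 Å at the reactant end of the path, and the saddle point has C7-C3 measuring 2.06 Å at the transition state. The forecast of 1.98 Å for C7-C3 was 0.08 Å too short, which counts as a hit.

Is this a true saddle point, and what moves in it? The structure carries a single imaginary frequency of 612i cm-1, and of the stretching of the two forming and breaking bonds in the imaginary mode, C3-N5 makes up 58%. As to the course of the path, the path runs in one stage.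

How high does the molecule have to go? A word on conventions is needed here: what follows is electronic energy at ωB97M-V/def2-TZVP on geometries from B3LYP-D3(BJ)/def2-SVP in the gas phase wherever nothing else is named, with each barrier counted from the minimum at the reactant end of the path. The calculation then gives a reaction energy of -3.1 kcal/mol in electronic energy between the minima at the two ends of the path at ωB97M-V/def2-TZVP//B3LYP-D3(BJ)/def2-SVP in the gas phase. For the climb itself, with the saddle point and the minima on both sides kept as optimised at B3LYP-D3(BJ)/def2-SVP, the barrier in electronic energy above the minimum at the reactant end of the path in the gas phase comes to 45.8 kcal/mol at B3LYP-D3(BJ)/def2-SVP, 49.5 kcal/mol at M06-2X/def2-TZVP and 50.4 kcal/mol at ωB97M-V/def2-TZVP. Set against the last of these values, the blind forecast of 42.0 kcal/mol for the barrier in electronic energy above the minimum at the reactant end of the path at ωB97M-V/def2-TZVP//B3LYP-D3(BJ)/def2-SVP in the gas phase was 8.4 kcal/mol too low.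

Where along the path does the saddle point lie? For the quantities that speak to this, the charges are IAO charges and the bond orders are of Wiberg's kind, in the IAO basis, at B3LYP-D3(BJ)/def2-SVP. By that count, C3-N5 stands at 49% of its change in bond order at the transition state, and C7-C3 stands at 64% of its change in bond order. Over the pair, the two forming and breaking bonds have made 57% of their change in bond order on average. Concerning the position, the blind forecast that the transition state would be central holds: this is a central transition state.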